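The cyclopropyl member: `O=c1o[cH:8][cH:7][cH:2][cH:9]1.C1CC1[CH:4]=[CH2:6]>>O=C1O[C@@H:8]2[CH:7]=[CH:2][C@H:9]1[C@@H:4](C1CC1)[CH2:6]2`. The methoxymethyl member: `O=c1o[cH:8][cH:7][cH:2][cH:9]1.COC[CH:4]=[CH2:6]>>COC[C@@H:4]1[C@H:9]2C(=O)O[C@H:8]([CH:7]=[CH:2]2)[CH2:6]1`. The pair shown is made of two reactions of a single class: each time, from left to right as drawn, a Diels-Alder reaction of a 2-pyrone with an alkene.

Single change between the two: the group on C4, a cyclopropyl group in the cyclopropyl member and a methoxymethyl group in the methoxymethyl member. Left-hand side, each member: two molecules, the pyrone and an alkene. The pyrone ring runs from its ring oxygen through C8, C7, C2 and C9 to the carbonyl carbon. The alkene has its double bond between C4 and C6, with C6 a methylene end. Right-hand side, each member: one bicyclic molecule, in which the ring oxygen and the carbonyl carbon bridge C8 and C9. C9-C4 forms and C8-C6 forms: two new bonds, joining the two alkene carbons to the two pyrone carbons next to the bridge. No bond breaks outright. C4-C6 drops to a single bond; C9-C2 and C7-C8 drop to single bonds; C2-C7 rises to a double bond. The group sits directly on C4 on both sides: on the left on an alkene carbon, on the right on the carbon bonded to C9 and C6. In the methoxymethyl member, the group's oxygen lies one atom beyond the carbon attached to C4.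

Both reaction energies are defined alike: the difference between the separate, relaxed molecules of the two sides, with the left-hand side subtracted; the four reaction energies are computed at B3LYP-D3(BJ)/def2-SVP for the gas phase; the four numbers rest on the structures optimised at B3LYP-D3(BJ)/def2-SVP, on which the harmonic frequencies are computed at the same level; reaction energies are ranked with their signs, the more negative being the lower, and not ranked at 1.0 kcal/mol or less apart; the zero-point-corrected energy of a molecule is its electronic energy together with what its harmonic vibrations hold at absolute zero. For the reaction energy in electronic energy the calculation returns -25.6 kcal/mol for the cyclopropyl member and -27.8 kcal/mol for the methoxymethyl member; the two differ by 2.2 kcal/mol, with the methoxymethyl member the lower. In the zero-point-corrected energy, -20.8 kcal/mol is computed as the reaction energy of the cyclopropyl member, -22.8 kcal/mol as that of the methoxymethyl member; the two differ by 2.0 kcal/mol, with the methoxymethyl member the lower. The methoxymethyl member's reaction energy less the cyclopropyl member's equals the energy of an exchange on paper, in which the methoxymethyl member's reaction runs forwards and the cyclopropyl member's backwards. The cyclopropyl member's reaction energy shifts by +4.8 kcal/mol between electronic energy and the zero-point-corrected energy; the methoxymethyl member's shifts by +5.0 kcal/mol; with its sign, the difference is -2.2 kcal/mol before and -2.0 kcal/mol after the change, 0.2 kcal/mol apart. Within the class (168 counted pairs from 123 reactions), a pair's difference changes by a median of 0.2 kcal/mol, against 4.7 kcal/mol for a reaction energy alone, both as sizes; in eight pairs out of ten the change is 0.3 kcal/mol or less; a lower member is named in electronic energy in 118 pairs; in the zero-point-corrected energy that member stays lower in 109, gives way in none, and the call is too close in 9; this pair was itself counted for the class. If a pair is a new one of this class, no correction is applied: the difference in electronic energy is taken over in the zero-point-corrected energy, and eight times out of ten that misses by 0.3 kcal/mol or less; the ranking is kept in 109 of 118 ranked pairs; single reaction energies are shifted at least twice as much, 4.7 kcal/mol against 0.2 kcal/mol in the median; the accuracy of the harmonic treatment is not what these counts test. This pair's own difference changes by 0.2 kcal/mol between the two settings, within the rule's 0.3 kcal/mol; and the methoxymethyl member keeps the lower reaction energy from electronic energy to the zero-point-corrected energy.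

How often such an estimate holds was counted on some computed cases of the class; for further cases it may hold less often.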